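`CC(C)C[C:8](C1CC1)=[O+:7][BH3-:5]`

Let us start with what sits around the reacting atoms. C8 carries an isobutyl group and a cyclopropyl ring, and it is double-bonded to O7, which bears a formal positive charge. O7 is bonded to B5, which bears a formal negative charge and three hydrogens, H5 among them. Let us put the step on the board: `CC(C)C[C:8](C1CC1)=[O+:7][BH3-:5]>>CC(C)C[C@@H:8](C1CC1)[O:7][BH2:5]`. The step drawn here, read from left to right, is a hydride shift from boron to carbon in the Lewis adduct of a borane and a carbonyl compound. Reading the two sides, we see that the B5-H5 bond breaks and the H5-C8 bond forms. C8-O7 drops to a single bond, the charges disappear from the drawing, and C8 becomes a stereocentre.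

Now let us follow a forecaster who had only the structures to go on. The forecaster reasoned that the boron should already be activated as a hydride source, and that C8 should already be activated as an acceptor. It expected delivery within the same molecule to make the shift easy. The forecaster thought the cyclopropyl ring would share some of the positive charge at C8 and would raise the barrier slightly. The forecaster expected a strongly downhill step, with a weak boron-hydrogen bond and the carbon-oxygen pi bond traded for a strong carbon-hydrogen bond and a very strong boron-oxygen bond. It reasoned that relief of the charge separation would add to the drop, and that lost cyclopropyl conjugation would trim it a little.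

Now we need an energy. Here the level is ωB97M-V/def2-TZVP//B3LYP-D3(BJ)/def2-SVP in the gas phase, energies are told in electronic energy and a barrier is measured from the reactant at its lowest located minimum, save where something else is named. We begin at the saddle point with a 13.5 kcal/mol barrier at ωB97M-V/def2-TZVP//B3LYP-D3(BJ)/def2-SVP in the gas phase, in electronic energy, above the reactant at its lowest located minimum. The blind forecast of 10.0 kcal/mol for the barrier in electronic energy above the reactant at its lowest located minimum at ωB97M-V/def2-TZVP//B3LYP-D3(BJ)/def2-SVP in the gas phase lies 3.5 kcal/mol under the calculated value.

Let us go through the kinds of energy in turn. Zero-point energy comes first, and we write a 12.8 kcal/mol barrier at ωB97M-V/def2-TZVP//B3LYP-D3(BJ)/def2-SVP in the gas phase, in electronic energy with zero-point energy, above the reactant at its lowest located minimum. Enthalpy brings us to a 12.3 kcal/mol barrier at ωB97M-V/def2-TZVP//B3LYP-D3(BJ)/def2-SVP in the gas phase, in enthalpy, above the reactant at its lowest located minimum. The free energy of activation is the difference in free energy between the transition state and the reactant, the quantity on which a rate constant depends. With every mode treated as harmonic, we write a 13.9 kcal/mol barrier at ωB97M-V/def2-TZVP//B3LYP-D3(BJ)/def2-SVP in the gas phase, in free energy (harmonic, 1 atm), above the reactant at its lowest located minimum. Changing the standard state leaves us with a 13.9 kcal/mol barrier at ωB97M-V/def2-TZVP//B3LYP-D3(BJ)/def2-SVP in the gas phase, in free energy (harmonic, 1 M), above the reactant at its lowest located minimum. Turning to the low modes, we have a 13.5 kcal/mol barrier at ωB97M-V/def2-TZVP//B3LYP-D3(BJ)/def2-SVP in the gas phase, in free energy (low modes after Grimme, 1 atm), above the reactant at its lowest located minimum. The other standard state gives a 13.5 kcal/mol barrier at ωB97M-V/def2-TZVP//B3LYP-D3(BJ)/def2-SVP in the gas phase, in free energy (low modes after Grimme, 1 M), above the reactant at its lowest located minimum.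

Where does the step lead? We first note a -27.3 kcal/mol reaction energy at B3LYP-D3(BJ)/def2-SVP in the gas phase, in electronic energy, between the minima at the two ends of the path. We then write a -27.3 kcal/mol reaction energy at ωB97M-V/def2-TZVP//B3LYP-D3(BJ)/def2-SVP in the gas phase, in electronic energy, between the minima at the two ends of the path. We finally have a -29.8 kcal/mol reaction energy at ωB97M-V/def2-TZVP//B3LYP-D3(BJ)/def2-SVP in the gas phase, in electronic energy, between the reactant and the product, each at its lowest located minimum. The blind forecast of -33.0 kcal/mol for the reaction energy in electronic energy between the reactant and the product, each at its lowest located minimum at ωB97M-V/def2-TZVP//B3LYP-D3(BJ)/def2-SVP in the gas phase lies 3.2 kcal/mol under the calculated value.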